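Which bonds does the step `C=CC[N:8]=[N+:9]=[N-:4].C[C:1]1=[CH:2]C1>>C=CC[N:8]1[N:9]=[N:4][C@:1]2(C)C[C@H:2]12` make and break, and where does it stand in its class?

N8-C2 and N4-C1 are the two bonds that form, and no bond breaks as drawn; C1-C2 drops to a single bond, and N8-N9 drops to a single bond. As drawn, from left to right, this step is a 1,3-dipolar cycloaddition of an azide to an alkene. Two molecules stand on the left. The azide is allyl azide, a chain of N8, N9 and N4 with the allyl group on N8, a formal positive charge on N9 and a formal negative charge on N4. The alkene is methylcyclopropene, a three-membered carbon ring in which C1 and C2 share the double bond and a methylene carbon closes the ring. C1 carries the methyl group, and C2 carries one hydrogen. One neutral bicyclic molecule stands on the right, with no formal charges. Its five-membered ring runs N8, N9, N4, C1, C2, with N9 doubly bonded to N4, and this ring shares the edge C1-C2 with the three-membered ring. The neighbours of C1 are now N4, C2, the methyl carbon and the methylene carbon; those of C2 are N8, C1, the methylene carbon and its hydrogen. Both of these carbons are drawn with a defined configuration.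

Electronic energies in the gas phase are used throughout; the geometries come from B3LYP-D3(BJ)/def2-SVP and stay the same at both levels; by reaction energy is meant the difference between the separate, relaxed molecules of the two sides. The reaction energy of this step is -53.1 kcal/mol at B3LYP-D3(BJ)/def2-SVP, -55.6 kcal/mol at ωB97M-V/def2-TZVP: a shift of -2.5 kcal/mol. Among the 636 steps counted for this class, shifts run from -3.9 kcal/mol to -1.6 kcal/mol in eight cases of ten, with a median of -2.8 kcal/mol; this step is among those counted and lies inside that span. Given a further step of the class, the class's rule gives its reaction energy at ωB97M-V/def2-TZVP as the one at B3LYP-D3(BJ)/def2-SVP less 2.8 kcal/mol, allowing 1.2 kcal/mol, that span's farthest reach from its median; the margin tells how well the one level can stand in for the other in this class, not how accurate either is. This step by the rule: -53.1 kcal/mol less 2.8 kcal/mol comes to -55.9 kcal/mol, against -55.6 kcal/mol at ωB97M-V/def2-TZVP, 0.3 kcal/mol away, inside the margin.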